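`N#[C:3][C:2](=[O:5])[C:7](N)=O`

Look at C7-C3, C7-C2 and C2-C3 in `N#[C:3][C:2](=[O:5])[C:7](N)=O>>[O+:5]#[C-:2].N#[C:3][C:7](N)=O`: which of them has to be made, and which have to be broken? A carbon-carbon bond forms, two carbon-carbon bonds break and a carbon-oxygen double bond becomes a triple bond: this pattern the step shares with the other members of its class, steps that start from one molecule, all from two public data sets, all recomputed at one level. The sorting looks at the changing bonds and at which of them share an atom, at nothing beyond in the molecule; the members hold up to 10 non-hydrogen atoms.

What is the reactant, then? You are looking at `N#[C:3][C:2](=[O:5])[C:7](N)=O`, a chain of three carbons: C3, C2 and C7. The middle atom, C2, is a ketone carbon, and it carries O5 through a double bond. C3 is the carbon of a cyano group, joined by a triple bond to its nitrogen. C7 is an amide carbon, and it bears an amino group and a carbonyl oxygen of its own. None of the three carbons bears a hydrogen.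

Which atoms part company? C2-C3 breaks and C7-C2 breaks, and those are the two bonds that tie C2 into the chain. What closes the gap? C7-C3 forms, between the two carbons that flank C2 in the reactant. At the saddle point, C2, C3 and C7 form a three-membered ring, and O5 lies outside it.

And what do you have at the end? C2 and O5 make up carbon monoxide, `[C-:2]#[O+:5]`, drawn with a triple bond, a formal negative charge on C2 and a formal positive charge on O5. The other product, `N#[C:3][C:7](N)=O`, has C7-C3 as its new bond, and the amide carbon C7 now bears the cyano group directly.

In this class one molecule passes through the saddle point; level, geometries and harmonic frequencies: B3LYP-D3(BJ)/def2-SVP; an ideal gas, 298.15 K, 1 atm; barriers count from the minimum at the reactant end of the path. From electronic to Gibbs free energy a barrier adds three changes: zero-point energy, thermal enthalpy, and entropy times minus the temperature. For this step the calculation gives 67.9 kcal/mol in electronic energy and 64.7 kcal/mol in free energy: its correction is -3.2 kcal/mol. One molecule keeps its translation and nearly all its rotation: the entropy term alone comes to -1.0 kcal/mol. Over 36 counted steps of the class: a median correction of -3.1 kcal/mol, -4.4 kcal/mol to -2.2 kcal/mol for four in five; this step's correction lies inside that range. On a further step of the class take 3.1 kcal/mol off the electronic barrier and keep a margin of 1.3 kcal/mol: that held in at least four of five counted steps. Checked on this step itself: 64.8 kcal/mol from the rule, 64.7 kcal/mol from the calculation, a distance of 0.1 kcal/mol, inside the margin.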